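In `C[C:4](C)=[CH:7]N.N[CH:1]=[O:3]>>C[C:4]1(C)[O:3][CH:1](N)[CH:7]1N`, the bonds to be made are C7-C1 and C4-O3, and the double bonds C4-C7 and C1-O3 each drop to a single bond. In this step a carbon-carbon bond forms, a carbon-oxygen bond forms, a carbon-carbon double bond becomes a single bond and a carbon-oxygen double bond becomes a single bond; the steps of its class, steps that start from two molecules, taken from a public data set and computed anew, all share this pattern of bonds between the same elements. Of a structure only the changing bonds, and which of them have an atom in common, decide on membership; 10 non-hydrogen atoms is the largest member's size. One molecule, `C[C:4](C)=[CH:7]N`, is an enamine with five non-hydrogen atoms, and its carbon-carbon double bond joins C4 to C7. C4 carries two methyl groups and no hydrogen, while C7 carries one hydrogen and an amino group. The other molecule, `N[CH:1]=[O:3]`, is formamide with three non-hydrogen atoms. Its carbon, C1, carries one hydrogen and an amino group and is doubly bonded to O3, which carries nothing further. C7 and C1 are the two carbons that hold amino groups, and the new carbon-carbon bond links exactly these two. The other new bond links C4, the carbon with the methyl groups, to the oxygen O3. At the saddle point, the reacting atoms form a ring of four atoms. The product, `C[C:4]1(C)[O:3][CH:1](N)[CH:7]1N`, contains all eight non-hydrogen atoms of the two molecules. What is new in it is a four-membered ring of three carbons and one oxygen, closed by C7-C1 and C4-O3. Its two amino groups stand on neighbouring ring carbons, each of which bears one hydrogen, and O3 is now an ether oxygen between C1 and C4, the ring carbon with both methyl groups. The two barriers are taken from the separated molecules; one level serves throughout, B3LYP-D3(BJ)/def2-SVP, for geometries and harmonic frequencies too; free energies are for ideal gases at 1 atm each, 298.15 K; in this class two molecules meet at the saddle point. The Gibbs free energy of activation is the electronic barrier plus the changes in zero-point energy and thermal enthalpy, plus the entropy term, which is minus the temperature times the change in entropy. This step's barrier goes from 56.9 kcal/mol in electronic energy to 70.2 kcal/mol in free energy: by +13.3 kcal/mol. The entropy term alone comes to +13.5 kcal/mol: at the saddle point two molecules move as one unit, and free motion has turned into vibration. In the 181 steps counted for this class the median correction is +13.7 kcal/mol, four in five from +12.1 kcal/mol to +15.3 kcal/mol; this step's correction lies inside that range. Adding 13.7 kcal/mol to the electronic barrier of each of these steps gave the one in free energy to within 1.6 kcal/mol in at least four cases in five: the margin to keep. Here: 56.9 kcal/mol plus 13.7 kcal/mol makes 70.6 kcal/mol, against 70.2 kcal/mol computed: 0.4 kcal/mol apart, inside the margin.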